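Start with the step as it stands on the board: `[BH3-:6][NH3+:1].C[C@H](c1ccc(F)cc1)[CH:2]=[O:8]>>[BH2:6][NH2:1].C[C@H](c1ccc(F)cc1)[CH2:2][OH:8]`. What sits on the reacting atoms? On the left you have N1 and B6 joined to each other, with H1 on N1 and H6 on B6. N1 carries two further hydrogens and a formal plus charge, and B6 carries two further hydrogens and a formal minus charge. Beside them you have C2, the carbonyl carbon, double-bonded to O8 and carrying one hydrogen of its own. The neighbouring carbon bears a methyl group and a fluorophenyl ring, with the fluorine in the para position. Partner A is `[BH3-:6][NH3+:1]`, which bears N1, H1, H6 and B6, and partner B is `C[C@@H]([CH:2]=[O:8])c1ccc(F)cc1`, which bears C2 and O8. The step drawn here, read from left to right, is a transfer of two hydrogens from an amine borane to a carbonyl group.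

Which bonds have to change? Compare the two sides and you see H1 move from N1 to O8, and H6 move from B6 to C2. So H1-N1 and B6-H6 break, while H1-O8 and H6-C2 form. C2-O8 drops to a single bond.

What would you look for from the structures alone? The forecaster reasoned that H6 would go over to C2 as a hydride. The forecaster argued that aldehydes would take up hydride more readily than ketones. The branching next to C2 should nudge the barrier upward slightly. On geometry the forecaster reasoned that the hydride transfer would run further ahead than the proton transfer. The polarized boron-hydrogen bond should give up its hydride readily, while the stronger nitrogen-hydrogen bond should keep the proton largely on N1. The forecaster judged H6-C2 to be further along than H1-N1.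

Now go to the transition state itself. The optimised saddle point has a single imaginary frequency of 741i cm-1. How long are the four bonds there? The structure shows lengths of 1.37 Å for H1-O8 and 1.37 Å for H6-C2 and 1.15 Å for H1-N1 and 1.38 Å for B6-H6 at the transition state. The forecast of 1.45 Å for H6-C2 came out 0.08 Å too long, which counts as a hit. The forecast of 1.12 Å for H1-N1 came out 0.03 Å too short, which counts as a hit.

How far has each bond come? By bond order is meant the Wiberg bond order in the IAO basis, at B3LYP-D3(BJ)/def2-SVP. Take the hydrogen moving onto carbon: H6-C2 has made 46% of its change in bond order at the transition state, and B6-H6 has made 48% of its change in bond order. On the other hydrogen, H1-O8 has made 31% of its change in bond order, and H1-N1 has made 30% of its change in bond order. Along the path H1-O8 and H1-N1 change together. The blind forecast that H6-C2 would be further along than H1-N1 at the transition state holds: H6-C2 is further along than H1-N1 at the transition state. Along the path the bonds change in one stage. Where between the two ends does this saddle point lie? The four forming and breaking bonds have made 39% of their change in bond order on average at the transition state, and the transition state is early.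

Which pairing of frontier orbitals has the narrower gap? The gap from the HOMO of partner A to the LUMO of partner B at B3LYP-D3(BJ)/def2-SVP, 6.4 eV, is smaller than the gap from the HOMO of partner B to the LUMO of partner A at B3LYP-D3(BJ)/def2-SVP, 6.8 eV.

How high is the barrier, then? What follows is electronic energy at ωB97M-V/def2-TZVP on geometries from B3LYP-D3(BJ)/def2-SVP in the gas phase wherever nothing else is named, with each barrier counted from the separated molecules. The calculation gives a barrier in electronic energy above the separated molecules at ωB97M-V/def2-TZVP//B3LYP-D3(BJ)/def2-SVP in the gas phase that comes to 1.8 kcal/mol. For the same transition state there is also a barrier in electronic energy above the complex of the two partners at ωB97M-V/def2-TZVP//B3LYP-D3(BJ)/def2-SVP in the gas phase that comes to 12.2 kcal/mol. The blind forecast of 21.0 kcal/mol for the barrier in electronic energy above the separated molecules at ωB97M-V/def2-TZVP//B3LYP-D3(BJ)/def2-SVP in the gas phase came out 19.2 kcal/mol too high.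

What does it cost to bend each partner into shape? The electronic distortion energy of partner A at B3LYP-D3(BJ)/def2-SVP in the gas phase, 20.3 kcal/mol, is larger than that of partner B, 17.0 kcal/mol. Against that cost stands an electronic interaction energy of -41.9 kcal/mol between the two distorted partners at the transition state at B3LYP-D3(BJ)/def2-SVP in the gas phase.

And where does the step end? It closes with a -24.2 kcal/mol reaction energy in electronic energy between the separate, relaxed molecules of the two sides at ωB97M-V/def2-TZVP//B3LYP-D3(BJ)/def2-SVP in the gas phase.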